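We write the step on the board: `C1CCCN(Cc2cc(c(OC[CH:7]=[CH2:6])[c:8]n2CCN2CCCCC2)=O)C1>>C1CCCN(C1)CCn1[c:8]2c(c(=O)cc1CN1CCCCC1)OC[CH:7][CH2:6]2`. Now we look at what sits around the reacting atoms. C8 is a ring carbon that bears no substituent in the reactant, with the ring nitrogen on one side and the oxygen-bearing ring carbon on the other. The ring nitrogen carries a two-carbon chain ending in a piperidine ring. The ring oxygen substituent is joined to a methylene group, and that group carries C7, which is doubly bonded to the terminal methylene carbon C6. What happens here is a closure of a six-membered ring by an aryl radical at an allyl group. C6-C8 forms, C6-C7 turns into a single bond, and the drawn product has its radical centre on C7.

The forecaster reasoned that a sigma radical of this aryl type is very reactive. It reasoned that trading an alkene pi bond for a carbon-carbon sigma bond should release much energy, so the transition state should be early. The forecaster argued that the tether would add a cost, because the chain would have to twist for the alkene end to reach the radical's in-plane orbital. It expected a barrier somewhat above that of an untethered intermolecular addition of an aryl radical. It expected the forming bond to be long and slightly compressed by the tether at such an early transition state.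

Now the geometry. For the alkene bond we set three pictures side by side: C6-C7 at 1.32 Å in the path's first minimum, C6-C7 at 1.34 Å at the transition state and C6-C7 at 1.48 Å at the end of the path. The computed saddle point has C6-C8 of length 2.33 Å in the transition structure, set against C6-C8 at 1.51 Å at the product end of the path. The blind guess of 2.30 Å for C6-C8 at the saddle point is 0.03 Å shorter than the calculated value.

How high is the climb? The neural network potential OrbMol v2 gave the structures and energies. For the energies, barriers start from the minimum at the start of the path, as gas-phase electronic energy. The climb comes out as a 6.7 kcal/mol barrier. The blind guess of 7.5 kcal/mol for the barrier lies 0.8 kcal/mol over the calculated value. Where does the step finish? The calculation puts it at a reaction energy of -35.9 kcal/mol between the path's two minima. The path began from one starting conformer. The potential was trained to match ωB97M-V in def2-TZVPD.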